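The bonds that have to break in `CCC(=O)C[C@@:1]1([Cl:5])[N:6]=[N:4]1>>CCC(=O)C[C:1][Cl:5].[N:6]#[N:4]` are C1-N6 and C1-N4. The step drawn here, read from left to right, is a loss of dinitrogen from a diazirine to a carbene.

What are you looking at on the left? A single molecule, `CCC(=O)C[C:1]1([Cl:5])[N:6]=[N:4]1`, an open chain with a ketone group in it. Read it from the left end: an ethyl group stands on the carbonyl carbon, and a methylene group joins that carbonyl carbon to C1. Where does the chain end? In a three-membered ring of C1, N6 and N4, with a double bond drawn between N6 and N4. C1 therefore bears four bonds as drawn: one to the methylene carbon, one to Cl5, one to N6 and one to N4. N6 and N4 have no neighbours outside the ring. Neither side of the arrow carries a formal charge.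

Which part of the chain takes part in the change? The ethyl group, the carbonyl group and the methylene group stand the same on both sides of the arrow, and no hydrogen moves. Cl5 stays on C1, and C1-Cl5 is drawn as a single bond on both sides.

What is new on the right, with C1-N6 and C1-N4 broken? You now have two molecules where there was one. N6-N4 rises to a triple bond in dinitrogen, `N#N`. C1 is the carbene carbon of `CCC(=O)C[C:1][Cl:5]`, and its two neighbours are Cl5 and the methylene carbon.

Counted from the reactant at its lowest located minimum; in this class one molecule passes through the saddle point; all at B3LYP-D3(BJ)/def2-SVP in the gas phase, the geometries and harmonic frequencies too. Added here is the change in zero-point energy, the energy that a molecule's vibrations keep even at absolute zero. A correction of -2.5 kcal/mol leads from 35.6 kcal/mol in electronic energy to 33.1 kcal/mol with zero-point energy. 53 reactions counted for the class: a median correction of -2.0 kcal/mol, four in five between -2.4 kcal/mol and -1.7 kcal/mol. For a further reaction of the class: its electronic barrier less 2.0 kcal/mol, margin 0.4 kcal/mol: enough in at least four of five counted reactions. For this reaction the median correction gives 33.6 kcal/mol, the computed barrier 33.1 kcal/mol: a gap of 0.5 kcal/mol, outside the margin.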